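Trust nothing yet; read the drawing. The reaction as drawn is `C[N:3]([Cl:9])[B-:4]1([c:1]2cccc(Cl)c2)OCCO1>>C[N:3]([B:4]1OCCO1)[c:1]1cccc(Cl)c1.[Cl-:9]`. On the left, B4 bears the formal negative charge and four neighbours: C1 of a chlorophenyl ring, N3 and two oxygens. The ring that holds those two oxygens is five-membered. N3 bears a methyl group, B4 and Cl9, so the nitrogen holds a chlorine and stands directly next to the boron that holds the ring carbon C1. The other chlorine of the molecule sits meta to C1 on the ring, carries no label and stays where it is. On the right, the same nitrogen bears the methyl group, the boron and C1, the boron carries no formal charge, and Cl9 stands alone as chloride. Count the changes across the arrow: C1-N3 forms, C1-B4 breaks, N3-Cl9 breaks. The link between N3 and B4 is there on both sides. The step drawn here, read from left to right, is a shift of carbon from boron to nitrogen with loss of chloride.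

The bonds to watch are C1-N3, C1-B4 and N3-Cl9. Figures on these bonds need their terms. Energies are given in electronic energy at B3LYP-D3(BJ)/ma-def2-SVP (with p functions on hydrogen) in a conductor-like polarizable continuum model of tetrahydrofuran and a barrier is counted from the minimum at the reactant end of the path, unless something else is named; the geometries were optimised in that medium too. Bond orders are Wiberg bond orders in the IAO basis.

Now to the atoms C1, N3 and Cl9. Where does the transition state lie? 30% of the stretch of the path in which the bonds change lies before the transition state. What do C1-N3, C1-B4 and N3-Cl9 look like at that place on the path? The point at 30% of the stretch of the path in which the bonds change has an electronic energy at B3LYP-D3(BJ)/ma-def2-SVP (with p functions on hydrogen) in a conductor-like polarizable continuum model of tetrahydrofuran of 12.1 kcal/mol above the minimum at the reactant end of the path, with 2.17 Å for C1-N3 (bond order 0.28), 1.74 Å for C1-B4 (0.61), 2.42 Å for N3-Cl9 (0.37). And how high is the top of the path? The climb comes out as a barrier of 12.1 kcal/mol in electronic energy above the minimum at the reactant end of the path at B3LYP-D3(BJ)/ma-def2-SVP (with p functions on hydrogen) in a conductor-like polarizable continuum model of tetrahydrofuran. Right beside it stands a barrier of 22.1 kcal/mol in electronic energy above the minimum at the reactant end of the path at ωB97M-V/def2-TZVP//B3LYP-D3(BJ)/ma-def2-SVP (with p functions on hydrogen) in a conductor-like polarizable continuum model of tetrahydrofuran. How far have the three bonds moved by the transition state, taken as a group? The three forming and breaking bonds have made 37% of their change in bond order at the transition state, on average: by that measure (under 40% early, over 60% late) it is early; where it lies on the way, in per cent of the stretch, is another measure. The path runs in one stage.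

And C1, the atom that has to change partners: how does it stand further along, between N3 and B4? The point at 74% of the stretch of the path in which the bonds change has an electronic energy at B3LYP-D3(BJ)/ma-def2-SVP (with p functions on hydrogen) in a conductor-like polarizable continuum model of tetrahydrofuran of 32.6 kcal/mol below the minimum at the reactant end of the path, with 1.55 Å for C1-N3 (bond order 0.93), 2.06 Å for C1-B4 (0.12), 2.96 Å for N3-Cl9 (0.01). The path goes on beyond the point at 74% of that stretch: the energy there is still 41.0 kcal/mol above the minimum at the product end of the path. The calculation gives a reaction energy of -73.6 kcal/mol in electronic energy between the minima at the two ends of the path at B3LYP-D3(BJ)/ma-def2-SVP (with p functions on hydrogen) in a conductor-like polarizable continuum model of tetrahydrofuran. With the geometries unchanged, a better level, ωB97M-V/def2-TZVP, gives this step a reaction energy of -64.8 kcal/mol.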